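Start with the ring of five reacting atoms at the saddle point of this step, `Clc1ccc([N:5]=[N+:4]=[N-:1])cc1.FC(F)C[C:7]#[CH:2]>>FC(F)C[c:7]1[n:1][n:4][n:5](-c2ccc(Cl)cc2)[cH:2]1`: N5, N4 and N1 are the three nitrogens of the azide, and C2 and C7 are the two carbons of the triple bond. As drawn, from left to right, this step is a 1,3-dipolar cycloaddition of an azide to an alkyne.

What can you read off the labels? N5 carries the chlorophenyl ring, and N1 is the end nitrogen of the azide. C2 is the end carbon of the alkyne and bears a hydrogen, while C7 carries the chain with the two fluorine atoms. Which bonds have to form? Two, N5-C2 and N1-C7. In the drawn product, C7, N1, N4, N5 and C2 make up a ring of five atoms, and the chlorine and both fluorine atoms stand outside it.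

Where do the geometries come from? The saddle point and the minima on both sides were optimised at B3LYP-D3(BJ)/def2-SVP. Every other level you meet in this case is a single point on those geometries. Now you have three open questions. How high is the barrier at the geometry's own level? What do the other levels give for this one saddle point? And by how much does each of those numbers differ from the first?

Unless something else is named, an energy here is an electronic energy at B3LYP-D3(BJ)/def2-SVP in the gas phase and a barrier is counted from the separated molecules. For the step you have in front of you, the calculation finds a barrier of 13.7 kcal/mol in electronic energy above the separated molecules at B3LYP-D3(BJ)/def2-SVP in the gas phase. Now keep the geometries and switch the level. One single point brings a barrier of 19.3 kcal/mol in electronic energy above the separated molecules at B3LYP/def2-SVP//B3LYP-D3(BJ)/def2-SVP in the gas phase. Another brings a barrier of 18.1 kcal/mol in electronic energy above the separated molecules at M06-2X/6-31G(d)//B3LYP-D3(BJ)/def2-SVP in the gas phase. The last one comes to a barrier of 19.9 kcal/mol in electronic energy above the separated molecules at ωB97M-V/def2-TZVP//B3LYP-D3(BJ)/def2-SVP in the gas phase.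

What about the whole step, from the reactants to the product? Here you start from a -73.2 kcal/mol reaction energy in electronic energy between the separate, relaxed molecules of the two sides at B3LYP-D3(BJ)/def2-SVP in the gas phase. The next single point gives a -67.4 kcal/mol reaction energy in electronic energy between the separate, relaxed molecules of the two sides at B3LYP/def2-SVP//B3LYP-D3(BJ)/def2-SVP in the gas phase. After that comes a -78.5 kcal/mol reaction energy in electronic energy between the separate, relaxed molecules of the two sides at M06-2X/6-31G(d)//B3LYP-D3(BJ)/def2-SVP in the gas phase. The last entry is a -73.3 kcal/mol reaction energy in electronic energy between the separate, relaxed molecules of the two sides at ωB97M-V/def2-TZVP//B3LYP-D3(BJ)/def2-SVP in the gas phase.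

Now set each barrier beside the one from the geometry's own level, and take the levels in the same order as before. From B3LYP-D3(BJ)/def2-SVP to B3LYP/def2-SVP//B3LYP-D3(BJ)/def2-SVP the barrier, counted from the separated molecules, rises by 5.6 kcal/mol; both barriers are in electronic energy in the gas phase. Next, from B3LYP-D3(BJ)/def2-SVP to M06-2X/6-31G(d)//B3LYP-D3(BJ)/def2-SVP the barrier, counted from the separated molecules, rises by 4.4 kcal/mol; both barriers are in electronic energy in the gas phase. Finally, from B3LYP-D3(BJ)/def2-SVP to ωB97M-V/def2-TZVP//B3LYP-D3(BJ)/def2-SVP the barrier, counted from the separated molecules, rises by 6.2 kcal/mol; both barriers are in electronic energy in the gas phase.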